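Student: Which bonds have to be made and broken in `C[C:8](C)=[CH:9]N.C[C:3](N)=[O:4]>>C[C:3]1(N)[O:4][C:8](C)(C)[CH:9]1N`?

Tutor: The steps classed with this one are steps that start from two molecules, taken from a public data set and computed anew; they share one pattern of bonds with it: a carbon-carbon bond forms, a carbon-oxygen bond forms, a carbon-carbon double bond becomes a single bond and a carbon-oxygen double bond becomes a single bond. In the steps of one class the same bonds change and the same ones share an atom; the members have at most 10 non-hydrogen atoms.

The bonds to be made are C3-C9 and O4-C8. Nothing comes apart entirely: C8-C9 drops to a single bond, and C3-O4 drops to a single bond. One partner, `C[C:8](C)=[CH:9]N`, is an enamine: C8 carries two methyl groups, and C9 carries one hydrogen and an amino group. The other partner, `C[C:3](N)=[O:4]`, is acetamide: C3 carries a methyl group and an amino group beside its double bond to O4. The new C3-C9 bond joins the carbonyl carbon of the amide to the amino-bearing end of the alkene. The new O4-C8 bond joins the carbonyl oxygen to the end with the two methyl groups. At the saddle point the reacting atoms C3, O4, C8 and C9 form a ring of four atoms. The product, `C[C:3]1(N)[O:4][C:8](C)(C)[CH:9]1N`, is an oxetane, with O4 in the ring between C3 and C8. C3 and C8 each now have four non-hydrogen neighbours, and C9 has three and its hydrogen. The two amino groups stand on neighbouring ring carbons, C3 and C9.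

One level throughout, B3LYP-D3(BJ)/def2-SVP, geometries and harmonic frequencies included; 298.15 K, ideal gases at 1 atm each; in this class two molecules meet at the saddle point; each barrier is taken from the separated molecules. The Gibbs free energy of activation is the electronic barrier plus the changes in zero-point energy and thermal enthalpy, plus the entropy term, which is minus the temperature times the change in entropy. This step has an electronic barrier of 57.9 kcal/mol; in free energy it stands at 73.0 kcal/mol: a correction of +15.1 kcal/mol. The entropy term alone comes to +15.6 kcal/mol: at the saddle point two molecules move as one unit, and free motion has turned into vibration. In the 181 steps counted for this class the median correction is +13.7 kcal/mol, four in five from +12.1 kcal/mol to +15.3 kcal/mol; this step's correction lies inside that range. Adding 13.7 kcal/mol to the electronic barrier of each of these steps gave the one in free energy to within 1.6 kcal/mol in at least four cases in five: the margin to keep. Here: 71.6 kcal/mol by the sum, 73.0 kcal/mol by the calculation: 1.4 kcal/mol apart, inside the margin.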